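`CCC(=O)/[C:3]([CH3:2])=[CH:4]/[CH:5]=[N:7]/C`

Let us start with what is drawn. H2 sits on C2, a methyl carbon attached to C3. C3 also bears the ketone group, whose carbonyl carbon carries an ethyl group, and C3 is joined by a double bond to C4. C4 is joined by a single bond to C5, and C5 is joined by a double bond to N7, the imine nitrogen, which carries a methyl group. We write the step as `CCC(=O)/[C:3]([CH3:2])=[CH:4]/[CH:5]=[N:7]/C>>CCC(=O)[C:3](=[CH2:2])/[CH:4]=[CH:5]\[NH:7]C`.

The step drawn here, read from left to right, is a [1,5] sigmatropic shift of hydrogen from a methyl group, cis to the imine carbon and facing the lone pair of nitrogen, to the nitrogen of a 1-azadiene, giving a dienamine.

One bond forms and one breaks: H2-N7 forms and H2-C2 breaks. Along the chain, as drawn, C2-C3 rises to a double bond, C3-C4 drops to a single bond, C4-C5 rises to a double bond and C5-N7 drops to a single bond.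

From these structures one would expect one cyclic motion of electrons through a single transition state, and the path should run in a single stage with no intermediate. The forecaster mistook the methyl C-H bond, which is allylic, for an unactivated one, and reasoned that breaking it should make the climb costly. The forecaster argued that the imine nitrogen should be a good acceptor and, mistakenly, that the ketone on C3 should delocalize building charge; in fact C3 is the middle carbon of the C2-C3-C4 allyl unit, so charge building on C2 cannot spread into the ketone by resonance. The forecaster guessed a barrier from these arguments. It expected the transition state to sit near the middle of the path. It expected H2-C2 to break and H2-N7 to form in concert, with neither clearly ahead of the other.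

Now we walk the path. Unless the sentence names something else, read every energy as electronic energy at B3LYP-D3(BJ)/def2-SVP in the gas phase and every barrier as measured from the minimum at the reactant end of the path. Bond orders are Wiberg bond orders in the IAO basis.

Where does the transition state lie? The transition state lies at 46% of the stretch of the path in which the bonds change.

How high does it stand? The climb to that transition state comes out as a barrier of 30.3 kcal/mol in electronic energy above the minimum at the reactant end of the path at ωB97M-V/def2-TZVP//B3LYP-D3(BJ)/def2-SVP in the gas phase. Beside it stands a barrier of 26.4 kcal/mol in electronic energy above the minimum at the reactant end of the path at B3LYP-D3(BJ)/def2-SVP in the gas phase. The blind forecast of 33.0 kcal/mol for the barrier in electronic energy above the minimum at the reactant end of the path at B3LYP-D3(BJ)/def2-SVP in the gas phase came out 6.6 kcal/mol too high. As to the place of the transition state, the blind forecast that the transition state would be central holds: early or late is judged here by the bond orders: on average the two forming and breaking bonds have come 52% of their way at the transition state (early under 40%, late over 60%), which makes it central; the place on the way, in per cent of the stretch, is a second measure.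

Do H2-C2 and H2-N7 change together or one after the other? At the transition state, H2-C2 and H2-N7 are about equally far along. H2-N7 has made half of its change by 46% of the stretch of the path in which the bonds change, and H2-C2 has made half of its change by 44% of that stretch. On the sequence: the blind forecast that the two bonds would change together along the path is left without a verdict here.

Next we look at H2 and its two partners, C2 and N7. 49% of the way along the stretch of the path in which the bonds change, the electronic energy at B3LYP-D3(BJ)/def2-SVP in the gas phase lies 26.1 kcal/mol above the minimum at the reactant end of the path; H2-N7 measures 1.26 Å (bond order 0.51), H2-C2 measures 1.45 Å (0.37).

We keep our eyes on H2. 95% of the way along that stretch, the energy lies at 11.1 kcal/mol; H2-N7 measures 1.02 Å (bond order 0.83), H2-C2 measures 1.90 Å (0.06).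

The path goes on beyond the point at 95% of that stretch: the energy there is still 7.6 kcal/mol above the minimum at the product end of the path. The step comes out with a reaction energy of 3.5 kcal/mol in electronic energy between the minima at the two ends of the path at B3LYP-D3(BJ)/def2-SVP in the gas phase. The blind forecast that the path would run in one stage holds: the path runs in one stage.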